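`C[c:8]1[c:5](C)[c:4](C)[nH][c:2]1N`

Which bonds have to be made and changed among C2, C4, C5 and C8? You read them off the drawing: `C[c:8]1[c:5](C)[c:4](C)[nH][c:2]1N>>C[C:8]1=[C:5](C)[C:4]2(C)N[C:2]12N`. The steps classed with this one are steps that start from one molecule, taken from two public data sets and computed anew; they share one pattern of bonds with it: a carbon-carbon bond forms, an aromatic carbon-carbon bond becomes a double bond, two aromatic carbon-carbon bonds become single bonds and two aromatic carbon-nitrogen bonds become single bonds. The class takes in which changing bonds share an atom and leaves out all else in a structure; in size the members go up to 9 non-hydrogen atoms. Start with the one bond that is new: C2-C4 forms. It joins two carbons that are both bonded to the ring nitrogen, and in the reactant they have no bond to each other. What is that reactant? It is a pyrrole, a five-membered ring of one nitrogen and four carbons, and the nitrogen carries a hydrogen and stands between C2 and C4. What sits on the carbons? C2 carries an amino group, while C4, C5 and C8 each carry a methyl group. Now take the three ring bonds that change order. C2-C8 drops to a single bond. C4-C5 drops to a single bond as well. C8-C5 rises to a double bond. And what is new in the product, an isomer of the reactant? It has two rings sharing the C2-C4 edge: a four-membered ring of carbons only and a three-membered ring closed by the nitrogen. C2 now bears the amino group, the ring nitrogen, C4 and C8, and C4 bears its methyl group, the ring nitrogen, C2 and C5. Counted from the minimum at the reactant end of the path: electronic energies, gas phase, geometries from B3LYP-D3(BJ)/def2-SVP throughout. -1.5 kcal/mol: by so much this step's barrier moves from B3LYP-D3(BJ)/def2-SVP, 93.8 kcal/mol, to ωB97M-V/def2-TZVP, 92.3 kcal/mol. In its class, 60 steps computed alike, the same change comes to -2.7 kcal/mol in the median and to between -3.5 kcal/mol and -1.8 kcal/mol in eight of ten: this step lies over the upper end of that span. Take the barrier at B3LYP-D3(BJ)/def2-SVP of a next step computed alike and add the median of its class; the barrier at ωB97M-V/def2-TZVP should lie within 0.9 kcal/mol of that: the sum lay that near in eight of ten or more of the steps counted. Left as it stands, this step's 93.8 kcal/mol at B3LYP-D3(BJ)/def2-SVP lies 1.5 kcal/mol from its barrier at ωB97M-V/def2-TZVP; the sum with the median, 91.1 kcal/mol, is 1.2 kcal/mol off, outside the allowance. This step is one of the 60 steps counted.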